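Which bonds have to be made and broken in `O=[S@:5](C(F)F)[O:2][CH2:9][CH:3]=[CH2:7]>>O=[S@@:5](C(F)F)([CH2:7][CH:3]=[CH2:9])=[O:2]`?

C7-S5 forms and C9-O2 breaks. As drawn, from left to right, this step is a [2,3] rearrangement of an allyl sulfinate to an allyl sulfone.

Now look at what sits on the reacting atoms. S5 carries a doubly bonded oxygen, a difluoromethyl group and O2, and O2 links it to the allyl chain at C9. C9 is joined to C3, and C3 is doubly bonded to C7. On the way to the product, C3-C9 rises to a double bond, C7-C3 drops to a single bond and O2-S5 rises to a double bond.

That leaves some open questions. How stretched are the two bonds at the transition state? Which of them has come further? Does the path pass through an intermediate?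

The atoms S5, O2, C9, C3 and C7 form a ring of five atoms at the saddle point, which shows lengths of 2.56 Å for C7-S5 and 2.09 Å for C9-O2 at the transition state. Beside these stand a C9-O2 distance of 1.44 Å at the reactant end of the path and a C7-S5 distance of 1.83 Å at the product end of the path.

To see how far each bond has come, we need a measure. Charges are IAO charges and bond orders are Wiberg bond orders in the IAO basis, at B3LYP-D3(BJ)/def2-SVP. In the calculation, C9-O2 has covered 64% of the way to its product bond order at the transition state, and C7-S5 has covered 28% of the way to its product bond order. As for the sequence, along the path C9-O2 changes before C7-S5. The path runs in one stage, and the saddle point is central.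

What happens to the charges on O2 and S5 on the way to this point? The oxygen O2 carries -0.57 e on O2 at the reactant end of the path, then -0.76 e on O2 at the transition state. The sulfur S5 carries 1.20 e on S5 at the reactant end of the path, then 1.40 e on S5 at the transition state.

How high is the climb, then? The level is ωB97M-V/def2-TZVP//B3LYP-D3(BJ)/def2-SVP in the gas phase, the energies are given in electronic energy and a barrier is counted from the minimum at the reactant end of the path, unless something else is named. The calculation gives a barrier of 34.9 kcal/mol in electronic energy above the minimum at the reactant end of the path at ωB97M-V/def2-TZVP//B3LYP-D3(BJ)/def2-SVP in the gas phase.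

And where does the step end? It ends with a reaction energy that comes to -9.7 kcal/mol in electronic energy between the minima at the two ends of the path at ωB97M-V/def2-TZVP//B3LYP-D3(BJ)/def2-SVP in the gas phase.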